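The question: how high is the barrier of the step `[H]/N=[CH:5]/[O:7][CH2:6][N:9](C)[CH:1]=[CH2:8]>>[O:7]=[CH2:6].[H]/N=[CH:5]/[CH2:8]/[CH:1]=[N:9]\C` at each level of theory, and how far does each level differ from the level of the geometry?

C5-C8 forms; C5-O7 and C6-N9 break. C6-O7 rises to a double bond, N9-C1 rises to a double bond, and C1-C8 drops to a single bond. These changes can be read from the drawn reactant. O7 links C5 to C6, and C6 links O7 to N9. N9 carries a methyl group and C1, and C1 is doubly bonded to C8. The chain runs from C5 through O7, C6, N9 and C1 to C8, and the new bond C5-C8 joins its two ends. At the saddle point the reacting atoms form a ring of six atoms. One product is formaldehyde, made of C6 and O7. The other product holds C5, C8, C1 and N9 in one chain.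

The saddle point and the minima on both sides were optimised at B3LYP-D3(BJ)/def2-SVP in the gas phase. Every other level here is a single point on those geometries. Three questions stay open. How high is the barrier at each level? What is the reaction energy at each level? How large is the shift of each barrier against the level of the geometry?

Unless something else is named, an energy here is an electronic energy at B3LYP-D3(BJ)/def2-SVP in the gas phase, and a barrier is counted from the minimum at the reactant end of the path. For the level of the geometries, the calculation gives a barrier in electronic energy above the minimum at the reactant end of the path at B3LYP-D3(BJ)/def2-SVP in the gas phase that comes to 70.6 kcal/mol. The first single point, with the dispersion term left out, yields a barrier in electronic energy above the minimum at the reactant end of the path at B3LYP/def2-SVP//B3LYP-D3(BJ)/def2-SVP in the gas phase that comes to 72.6 kcal/mol. The second single point changes both functional and basis set, and it yields a barrier in electronic energy above the minimum at the reactant end of the path at M06-2X/def2-TZVP//B3LYP-D3(BJ)/def2-SVP in the gas phase that comes to 74.0 kcal/mol. The third keeps that basis set under another functional, and its result is a barrier in electronic energy above the minimum at the reactant end of the path at ωB97M-V/def2-TZVP//B3LYP-D3(BJ)/def2-SVP in the gas phase that comes to 73.4 kcal/mol.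

Now the two ends of the path. The level of the geometries assigns the step a reaction energy of 18.2 kcal/mol in electronic energy between the minima at the two ends of the path at B3LYP-D3(BJ)/def2-SVP in the gas phase. The first single point assigns it a reaction energy of 18.7 kcal/mol in electronic energy between the minima at the two ends of the path at B3LYP/def2-SVP//B3LYP-D3(BJ)/def2-SVP in the gas phase. The second comes with a reaction energy of 19.5 kcal/mol in electronic energy between the minima at the two ends of the path at M06-2X/def2-TZVP//B3LYP-D3(BJ)/def2-SVP in the gas phase. The third comes with a reaction energy of 17.0 kcal/mol in electronic energy between the minima at the two ends of the path at ωB97M-V/def2-TZVP//B3LYP-D3(BJ)/def2-SVP in the gas phase.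

What remains is the size of each shift in the barrier, beginning with the dispersion term. At B3LYP-D3(BJ)/def2-SVP, in electronic energy, the D3(BJ) dispersion term lowers the barrier, counted from the minimum at the reactant end of the path, by 2.1 kcal/mol. For the second single point, in electronic energy in the gas phase, the change from B3LYP-D3(BJ)/def2-SVP to M06-2X/def2-TZVP//B3LYP-D3(BJ)/def2-SVP raises the barrier, counted from the minimum at the reactant end of the path, by 3.5 kcal/mol. For the third, in electronic energy in the gas phase, the change from B3LYP-D3(BJ)/def2-SVP to ωB97M-V/def2-TZVP//B3LYP-D3(BJ)/def2-SVP raises the barrier, counted from the minimum at the reactant end of the path, by 2.9 kcal/mol.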